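`CC(=O)[CH:4]=[N+:2]=[N-:8].FC(F)[C:3]#[CH:9]>>CC(=O)[C@H:4]1[N:2]=[N:8][C:3](C(F)F)=[CH:9]1`

`CC(C)(C)[CH:4]=[N+:2]=[N-:8].FC(F)[C:3]#[CH:9]>>CC(C)(C)[C@H:4]1[N:2]=[N:8][C:3](C(F)F)=[CH:9]1`

The pair shown is made of two reactions of a single class: each time, from left to right as drawn, a 1,3-dipolar cycloaddition of a diazo compound to an alkyne.

A single group separates the two reactions: C4 carries an acetyl group in the acetyl member and a tert-butyl group in the tert-butyl member. The left-hand side of each reaction holds two separate molecules. One is the diazo compound, with C4 doubly bonded to N2 and N2 doubly bonded to N8, a formal positive charge on N2 and a formal negative charge on N8. The other, common to both members, is the alkyne, with a triple bond C9-C3; C3 bears the difluoromethyl group and C9 a hydrogen. The right-hand side of each reaction holds one molecule, a neutral ring of five atoms in the sequence C4, N2, N8, C3, C9. Two bonds are new there, in both members: C4-C9 forms and N8-C3 forms, and they close the ring. C4-N2 drops to a single bond, and C9-C3 drops to a double bond; neither pair of atoms comes apart. The changed group stands directly on C4 on both sides, and C4 is an atom whose bonds change: on the left-hand side it is a carbon of the diazo compound, and on the right-hand side it is the ring carbon bonded to N2 and C9.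

Either member's reaction energy is a difference between the separate, relaxed molecules of the two sides: right-hand side less left-hand side; only the level changes; the reaction energies stay electronic and in the gas phase; the same structures, those optimised at B3LYP-D3(BJ)/def2-SVP, are used at both levels; reaction energies are ranked with their signs, the more negative being the lower, and not ranked at 1.0 kcal/mol or less apart. Taken at B3LYP-D3(BJ)/def2-SVP, the reaction energy is -49.7 kcal/mol in the acetyl member's case and -61.2 kcal/mol in the tert-butyl member's; the two differ by 11.5 kcal/mol, with the tert-butyl member the lower. At B3LYP-D3(BJ)/def2-TZVP the acetyl member shows a reaction energy of -43.4 kcal/mol, the tert-butyl member one of -55.1 kcal/mol; the tert-butyl member's reaction energy is the lower of the two, by 11.7 kcal/mol. Subtracting the acetyl member's reaction energy from the tert-butyl member's gives the energy of a formal exchange: the tert-butyl member's reaction forwards, the acetyl member's backwards. Between B3LYP-D3(BJ)/def2-SVP and B3LYP-D3(BJ)/def2-TZVP the shifts in reaction energy are +6.3 kcal/mol for the acetyl member, +6.1 kcal/mol for the tert-butyl member; that takes the difference from -11.5 kcal/mol to -11.7 kcal/mol: a change of 0.2 kcal/mol. From 491 reactions of this class 566 pairs were formed and counted: by size, reaction energies shift by 5.3 kcal/mol in the median and differences change by 0.6 kcal/mol; eight in ten differences change by no more than 1.2 kcal/mol; of 448 pairs with a lower member at B3LYP-D3(BJ)/def2-SVP, that member is still the lower at B3LYP-D3(BJ)/def2-TZVP in 390, the other one in 3, and the call is too close in 55; this pair is one of the pairs counted for the class. On a further pair from this class, carry the difference at B3LYP-D3(BJ)/def2-SVP over unchanged; eight times out of ten the difference at B3LYP-D3(BJ)/def2-TZVP lies within 1.2 kcal/mol of that; of the 448 ranked pairs the ranking survives in 390; a difference changes by 0.6 kcal/mol in the median, a reaction energy on its own shifts by 5.3 kcal/mol: at least twice as much; what is measured is the change of level, not the error of either level. For this pair the rule is off by 0.2 kcal/mol, a miss within the 1.2 kcal/mol that covers eight pairs in ten; the ranking is the same both times: the tert-butyl member lies lower at B3LYP-D3(BJ)/def2-SVP and at B3LYP-D3(BJ)/def2-TZVP.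

How often such an estimate holds was counted on some computed cases of the class; for further cases it may hold less often.

B3LYP-D3(BJ)/def2-TZVP puts the reaction energies too high: on the same geometries ωB97M-V/def2-TZVP gives -52.1 kcal/mol for the acetyl member and -63.2 kcal/mol for the tert-butyl member.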